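`[CH:5]#[N+:9][S-:2].c1coc([C:3]2=[CH:6]CCC2)n1`

Draw the two alkenes side by side and the difference is one group. The dipole is the same in both, `[CH:5]#[N+:9][S-:2]`, and it adds across the ring double bond between C3 and C6 of a cyclopentene. One member carries an oxazol-2-yl ring on C3, `[CH:6]1=[C:3](c2ncco2)CCC1`; the other carries an isopropyl group there, `CC(C)[C:3]1=[CH:6]CCC1`. C6 bears a hydrogen and no group. The dipole carbon C5 forms a new bond to C3, S2 forms a new bond to C6, C5-N9 drops to a double bond, and C3-C6 drops to a single bond. The varied group sits right on an atom that gains a bond, and next to C6, the atom that gains the other. The products carry a five-membered ring holding sulfur and nitrogen, fused to the old carbon ring.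

The forecaster reasoned that the oxazol-2-yl ring would spread out what builds up at C3 in the transition state and would lower the empty orbital of the alkene. It reasoned that the isopropyl group would offer no such spreading and would stand in the way of C5 as it arrives at C3. The forecaster thought that conjugation lost on the way to the product would keep the gap between the members from being large. It expected the oxazol-2-yl member to have the lower barrier.

Energies are given in electronic energy at ωB97M-V/def2-TZVP//B3LYP-D3(BJ)/def2-SVP in the gas phase, unless something else is named, and a barrier is counted from the separated molecules. On the ranking of the two members, the blind forecast that the oxazol-2-yl member would have the lower barrier holds: the barrier in electronic energy above the separated molecules at ωB97M-V/def2-TZVP//B3LYP-D3(BJ)/def2-SVP in the gas phase for the isopropyl member, 9.1 kcal/mol, is higher than that for the oxazol-2-yl member, 7.3 kcal/mol. The blind forecast of 2.5 kcal/mol for the gap by which the oxazol-2-yl member would lie below the other, both barriers taken in electronic energy above the separated molecules at ωB97M-V/def2-TZVP//B3LYP-D3(BJ)/def2-SVP in the gas phase, came out 0.7 kcal/mol too large, which counts as a hit. Going from the isopropyl group to the oxazol-2-yl ring on C3, the calculation finds that the barrier in electronic energy above the separated molecules at ωB97M-V/def2-TZVP//B3LYP-D3(BJ)/def2-SVP in the gas phase of the oxazol-2-yl member lies 1.8 kcal/mol below that of the isopropyl member.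

Now the two transition states, one bond at a time. Bond orders are Wiberg bond orders in the IAO basis, at B3LYP-D3(BJ)/def2-SVP. The transition state is early in both members. The group stands on C3. The new bond to ask about there is C5-C3. In the optimised structures, the two members are about the same in the C5-C3 distance and the share of its change in bond order that C5-C3 has made, all at the transition state.

The other new bond is S2-C6, at the ring neighbour of C3. For its length, S2-C6 at the transition state of the isopropyl member, 2.89 Å, is longer than that bond at the transition state of the oxazol-2-yl member, 2.73 Å. For its bond order, the share of its change in bond order that S2-C6 has made at the transition state of the oxazol-2-yl member, 30%, is larger than that at the transition state of the isopropyl member, 23%. Within the oxazol-2-yl member, S2-C6 and C5-C3 are about equally far along at the transition state of the oxazol-2-yl member.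

Where the step ends is a separate question. For the products, the computed figures say that the reaction energy in electronic energy between the separate, relaxed molecules of the two sides at ωB97M-V/def2-TZVP//B3LYP-D3(BJ)/def2-SVP in the gas phase for the isopropyl member, -54.5 kcal/mol, is lower than that for the oxazol-2-yl member, -50.9 kcal/mol. For a second reading of the two barriers, the barrier in electronic energy above the separated molecules at B3LYP-D3(BJ)/def2-SVP in the gas phase for the isopropyl member, 4.1 kcal/mol, and that for the oxazol-2-yl member, 3.6 kcal/mol, are about the same.

What in the transition state goes with the barrier in this pair?

In this pair the lower barrier in electronic energy above the separated molecules at ωB97M-V/def2-TZVP//B3LYP-D3(BJ)/def2-SVP in the gas phase goes with the shorter S2-C6 distance at the transition state.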